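Student: Which groups sit at the reacting atoms in this step, and which bonds change between the one molecule on the left and the two on the right?

Tutor: Let us take it from the drawing, atom by atom: `N#Cc1ccc([CH2:9][CH2:4][O:1][CH:5]=[O:8])cc1>>N#Cc1ccc([CH:9]=[CH2:4])cc1.[O:1]=[CH:5][OH:8]`.

As drawn, from left to right, this step is an ester pyrolysis (syn elimination of an acid from a carboxylic or carbonic ester).

The reactant, `N#Cc1ccc([CH2:9][CH2:4][O:1][CH:5]=[O:8])cc1`, is a single molecule built on a benzene ring, with a cyano group para to the side chain. C9 is the chain carbon attached to that ring, and it bears H9, the hydrogen that changes partner. C4 is a methylene carbon next to C9, and O1 stands on it as the singly bonded oxygen of the ester group. C5 is the formyl carbon on O1, drawn with a double bond to O8.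

The product side holds two molecules: `[CH2:4]=[CH:9]c1ccc(C#N)cc1`, an alkene with C9 and C4 as its doubly bonded carbons, and `[O:1]=[CH:5][OH:8]`, formic acid, with the former H9 on O8. Two bonds are gone, H9-C9 and C4-O1, and one new bond forms, H9-O8. C9-C4 rises to a double bond. O1-C5 rises to a double bond, and C5-O8 drops to a single bond. At the transition state, H9, C9, C4, O1, C5 and O8 form a ring of six atoms.

The class is one in which one molecule becomes two; everything here is at B3LYP-D3(BJ)/def2-SVP in the gas phase, the geometries and harmonic frequencies too; for both reaction energies the reactant side's energy is taken off the product side's: a difference between the separate, relaxed molecules of the two sides. This step's reaction energy is 17.4 kcal/mol in electronic energy and 14.2 kcal/mol with zero-point energy: a correction of -3.2 kcal/mol. The correction is a change in zero-point energy, the energy that every vibration keeps even at absolute zero: one molecule ends as two, so some vibrations have turned into free motion, and the product side holds less zero-point energy. Whatever the class, over 8,144 computed steps in which one molecule becomes two, the largest with 24 non-hydrogen atoms, the correction has a median of -3.8 kcal/mol, and four in five lie between -5.0 kcal/mol and -2.4 kcal/mol; a step of an unknown class can go by this: take 3.8 kcal/mol off its electronic reaction energy, give or take 1.4 kcal/mol. -3.0 kcal/mol is the median correction of 226 counted steps of this one class; four in five of them lie from -3.5 kcal/mol to -2.4 kcal/mol; this step lies inside that range. The class's rule gives a further step's reaction energy with zero-point energy as its electronic reaction energy less 3.0 kcal/mol, give or take 0.6 kcal/mol, as far as that range reaches from the median; what the margin covers is the correction's spread, not the error of a reaction energy. For this step the coarser estimate is 13.6 kcal/mol, the computed value 14.2 kcal/mol: 0.6 kcal/mol away, inside the coarser rule's margin of 1.4 kcal/mol. By the class's rule the estimate is 17.4 kcal/mol less 3.0 kcal/mol, or 14.4 kcal/mol: a gap of 0.2 kcal/mol to the computed 14.2 kcal/mol, inside that rule's margin of 0.6 kcal/mol; the nearer estimate is the class's.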